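`C[C:7](C)([C:2]#[CH:8])[O:1][S@@:5](=O)C(F)(F)F>>C[C:7](C)=[C:2]=[CH:8][S@:5](=O)(C(F)(F)F)=[O:1]`

`COc1ccc([S@:5](=O)[O:1][C:7](C)(C)[C:2]#[CH:8])cc1>>COc1ccc([S@@:5](=O)([CH:8]=[C:2]=[C:7](C)C)=[O:1])cc1`

As drawn, from left to right, either reaction is a [2,3] rearrangement of a propargyl sulfinate to an allenyl sulfone.

Same in both: the whole propargyl part. C7 is a tertiary carbon carrying two methyl groups, O1 and the alkyne carbon C2, and C2 is triple-bonded to C8, the terminal carbon with its one hydrogen. O1 links C7 to S5, and S5 also carries an unlabelled oxygen, drawn double on both sides of the arrow. The drawn bond changes are shared as well: C8-S5 forms and C7-O1 breaks. S5, O1, C7, C2 and C8 are the reacting atoms, and they form a ring of five atoms at the transition state. Around that ring, C2-C7 rises to a double bond, O1-S5 rises to a double bond, and C8-C2, drawn triple on the left, is drawn double on the right.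

The one change is the remaining group on S5. In the trifluoromethyl member it is a carbon bearing three fluorines. In the 4-methoxyphenyl member it is a benzene ring bonded to S5 through one ring carbon, with the methoxy group at the para position. In both members the group sits directly on S5, an atom that gains a bond, and outside the ring of reacting atoms. Products: C7, C2 and C8 make up an allene, with the two methyl groups on C7 and the sulfur on C8. S5 ends up with two oxygens, the varied group and C8, which makes each product a sulfone.

The level B3LYP-D3(BJ)/def2-SVP and the gas phase apply to every barrier here; both members' barriers are counted from the reactant at its lowest located minimum; each structure is optimised at B3LYP-D3(BJ)/def2-SVP, and the harmonic frequencies are computed on it at the same level; at 1.0 kcal/mol or less a gap counts as too close to call; 298.15 K and 1 atm, ideal gas, are the conditions of the free energies.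

For the trifluoromethyl member the barrier in electronic energy is 29.1 kcal/mol, for the 4-methoxyphenyl member it is 29.7 kcal/mol; the gap, 0.6 kcal/mol, is too close to call.

In free energy the calculation gives 28.5 kcal/mol for the trifluoromethyl member and 30.8 kcal/mol for the 4-methoxyphenyl member: the two lie 2.3 kcal/mol apart, and the trifluoromethyl member has the lower barrier.

From electronic energy to free energy the trifluoromethyl member's barrier moves by -0.6 kcal/mol and the 4-methoxyphenyl member's by +1.1 kcal/mol; taken as the 4-methoxyphenyl member's barrier less the trifluoromethyl member's, the gap is +0.6 kcal/mol in electronic energy and +2.3 kcal/mol in free energy, a move of 1.7 kcal/mol.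

For the 39 pairs counted in this class, which 33 reactions make up, by size, the median move is 1.1 kcal/mol for a barrier and 0.5 kcal/mol for a gap, and eight gaps of ten move by 1.6 kcal/mol or less; among the 13 pairs with a called gap in electronic energy the order is the same in free energy for 10, the other way round for none and too close to call for 3; the count takes in this pair too.

As for a further pair of this class, the gap in free energy is usually found within 1.6 kcal/mol of the gap in electronic energy; against a gap's 0.5 kcal/mol, a barrier's own median move is 1.1 kcal/mol: twice as much or more; the 1.6 kcal/mol comes from the spread of the gaps' moves and says nothing of the error of the harmonic treatment.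

This pair's gap moves by 1.7 kcal/mol, beyond the allowance of 1.6 kcal/mol; the order of the two is too close to call in electronic energy and called in free energy, with the trifluoromethyl member the lower.

How often such an estimate holds was counted on some computed cases of the class; for further cases it may hold less often.

On the same geometries the more reliable ωB97M-V/def2-TZVP gives electronic barriers of 30.4 kcal/mol for the trifluoromethyl member and 26.4 kcal/mol for the 4-methoxyphenyl member. By those values the 4-methoxyphenyl member has the lower barrier. In free energy, by the same corrections as above, they become 29.8 kcal/mol for the trifluoromethyl member and 27.5 kcal/mol for the 4-methoxyphenyl member, so there the 4-methoxyphenyl member has the lower barrier, the reverse of the order found above.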